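Which groups sit on the reacting atoms of `[CH:2]#[N+:5][CH2-:6].C[CH:4]=[O:8]>>C[C@H:4]1[CH:2]=[N:5][CH2:6][O:8]1`? C4 bears a methyl group and one hydrogen, C2 one hydrogen, and C6 two hydrogens; O8 is bonded to C4 alone.

As drawn, from left to right, this step is a 1,3-dipolar cycloaddition of a nitrile ylide to a carbonyl group.

What is each molecule? The ylide `[CH:2]#[N+:5][CH2-:6]` is a chain of three heavy atoms: C2 at one end, N5 with a formal positive charge in the middle, and C6, a methylene end with a formal negative charge. The carbonyl partner `C[CH:4]=[O:8]` is acetaldehyde, with C4 doubly bonded to O8. The product `C[C@H]1C=NCO1` is a neutral five-membered ring holding one oxygen and one nitrogen.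

Which bonds are new, and what becomes of the multiple bonds? C2-C4 forms and C6-O8 forms, and these two new bonds close the ring. C4-O8 drops to a single bond. The triple bond of the ylide appears as a carbon-nitrogen double bond in the ring.

What does the new ring carry? C4 is its one stereocentre, with the configuration as drawn.

The comparison is of electronic energies in the gas phase; one set of geometries, optimised at B3LYP-D3(BJ)/def2-SVP, serves both levels; reaction energies are differences between the separate, relaxed molecules of the two sides.

This step's reaction energy reads -54.5 kcal/mol at B3LYP-D3(BJ)/def2-SVP and -60.6 kcal/mol at ωB97M-V/def2-TZVP: the reaction energy shifts by -6.1 kcal/mol.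

Over 51 counted steps of this class, shifts run from -6.5 kcal/mol to -5.2 kcal/mol in eight cases of ten, with a median of -6.0 kcal/mol; this step is among those counted and lies inside that span.

For a further step of this class, the estimate of the reaction energy at ωB97M-V/def2-TZVP is the value at B3LYP-D3(BJ)/def2-SVP less 6.0 kcal/mol, usually to within 0.8 kcal/mol, that span's farthest reach from its median; the margin is on the shift between the two levels alone, not on how accurate either level is.

Worked on this step, -54.5 kcal/mol less 6.0 kcal/mol makes -60.5 kcal/mol, where ωB97M-V/def2-TZVP gives -60.6 kcal/mol, a gap of 0.1 kcal/mol, inside the margin.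

How often such an estimate holds was counted on some computed cases of the class; for further cases it may hold less often.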